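`O=C1CC[N+:4](=[CH2:6])[N-:7]1.COC(OC)[CH:2]=[CH2:3]>>COC(OC)[C@@H:2]1[N:7]2C(=O)CC[N:4]2[CH2:6][CH2:3]1`

`O=C1CC[N+:4](=[CH2:6])[N-:7]1.COB(OC)[CH:2]=[CH2:3]>>COB(OC)[C@H:2]1[N:7]2C(=O)CC[N:4]2[CH2:6][CH2:3]1`

The two reactions drawn here belong to one class: read from left to right, each is a 1,3-dipolar cycloaddition of an azomethine imine to an alkene.

One change separates the two structures: the group on C2. The dimethoxymethyl member has a carbon there, bearing one hydrogen and two methoxy groups; the dimethoxyboryl member has a boron, bearing two methoxy groups. Everything else is shared. The azomethine imine is the same molecule in both: a five-membered ring of two adjacent nitrogens, two methylene carbons and a carbonyl carbon. N4 carries a formal positive charge and a double bond to C6, the methylene carbon outside the ring. N7 carries a formal negative charge and is bonded to the carbonyl carbon. In the alkene, C3 is the methylene end and C2 bears the group. Two bonds form in both members: C6-C3 and N7-C2. C6-N4 drops to a single bond, and C3-C2 drops to a single bond; as drawn, no bond breaks. The changed group stands directly on C2, an atom that gains a bond. Each product is a fused bicycle: two five-membered rings sharing a nitrogen-nitrogen bond, with the carbonyl kept in the original ring. The new ring runs through N4, C6, C3, C2 and N7, and the group stays on C2, now next to N7.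

Each structure is the one optimised at B3LYP-D3(BJ)/def2-SVP, whatever the level of its energy; at 1.0 kcal/mol or less a gap counts as too close to call; a barrier means, for both members, the height above the separated molecules; every barrier below is an electronic energy in the gas phase. The members are compared by their exo transition states, and the endo ones are left out.

The barriers at M06-2X/def2-TZVP are 8.8 kcal/mol for the dimethoxymethyl member and 3.8 kcal/mol for the dimethoxyboryl member; between the two lies a gap of 5.0 kcal/mol, the dimethoxyboryl member being the lower.

At ωB97M-V/def2-TZVP the calculation gives 7.7 kcal/mol for the dimethoxymethyl member and 2.5 kcal/mol for the dimethoxyboryl member: the two lie 5.2 kcal/mol apart, and the dimethoxyboryl member has the lower barrier.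

Set against M06-2X/def2-TZVP, ωB97M-V/def2-TZVP moves the dimethoxymethyl member's barrier by -1.1 kcal/mol and the dimethoxyboryl member's by -1.3 kcal/mol; taken as the dimethoxyboryl member's barrier less the dimethoxymethyl member's, the gap is -5.0 kcal/mol at M06-2X/def2-TZVP and -5.2 kcal/mol at ωB97M-V/def2-TZVP, a move of 0.2 kcal/mol.

Among 242 counted pairs that 267 reactions of the class form, the same change of level moves a barrier by 0.7 kcal/mol in the median and a pair's gap by 0.2 kcal/mol, sizes without sign; eight of ten gaps move by 0.4 kcal/mol or less; of the 189 pairs whose gap is called at M06-2X/def2-TZVP, the order at ωB97M-V/def2-TZVP is the same in 182, the reverse in none and too close to call in 7; this pair is one of those counted.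

When a further pair of the class is taken up, take the gap at M06-2X/def2-TZVP as the estimate of the gap at ωB97M-V/def2-TZVP, usually to within 0.4 kcal/mol; against a gap's 0.2 kcal/mol, a barrier's own median move is 0.7 kcal/mol: twice as much or more; these numbers are on the change of level alone, not on how true either level is.

Worked on this pair: a move of 0.2 kcal/mol, within the allowance of 0.4 kcal/mol; the order of the two holds, with the dimethoxyboryl member the lower at M06-2X/def2-TZVP as at ωB97M-V/def2-TZVP.

How often such an estimate holds was counted on some computed cases of the class; for further cases it may hold less often.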